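What does it cost this radical to close its ring? Here is the step as drawn: `N(c1[c:6]ccnc1NC[C@H]1CC[C@](CC1)(c1ccccc1F)C#N)(C[CH:2]=[CH2:9])C(CC(F)(F)F)=O>>c1ccc([C@]2(CC[C@@H](CNc3c4[c:6](ccn3)[C@H:2](CN4C(=O)CC(F)(F)F)[CH2:9])CC2)C#N)c(c1)F`. Look at the left side. C6 is a carbon of the pyridine ring that lacks its hydrogen, and it carries the unpaired electron. Its ring neighbour bears an amide nitrogen. That nitrogen holds two further groups: an allyl group, whose inner alkene carbon is C2 and whose terminal carbon is C9, and an acyl group that carries a trifluoromethyl group. The next ring carbon bears a secondary amine, linked through a methylene group to a cyclohexane ring with a cyano group and a fluorophenyl ring.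

Which bonds change? C2-C6 forms, and C9-C2 turns into a single bond. On the right side, C9 is a methylene carbon with the unpaired electron. As drawn, the step is an attack of an aryl radical on an allyl group that closes a five-membered ring.

Now you have two questions. What does the alkene look like on the left? You read C9-C2 at 1.32 Å in the path's first minimum. And how far apart do the two reacting carbons stand at the saddle point? The calculation places C2-C6 at 2.32 Å at the saddle point, beside a C9-C2 length of 1.34 Å in the transition state. For comparison, the right side shows C2-C6 measuring 1.51 Å at the product end of the path, beside C9-C2 measuring 1.48 Å at the path's end.

So what about the cost? Note that energies are gas-phase free energy (low modes after Grimme, at 298 K and 1 atm), counted from the path's first minimum. A neural network potential named OrbMol v2 gave energies and coordinates. The ring closure faces a 2.2 kcal/mol barrier. And the balance of the whole step? For that you have a reaction energy that comes to -35.0 kcal/mol from start to end of the path. A single starting conformer stands behind the barrier. The potential stands in for ωB97M-V with def2-TZVPD.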